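Which bonds have to be made and which broken in `C/[N+:3]([CH2-:2])=[CH:9]/C#N.CC[C:8]#[CH:5]>>CC[C:8]1=[CH:5][C@H:9](C#N)[N:3](C)[CH2:2]1`?

The step drawn here, read from left to right, is a 1,3-dipolar cycloaddition of an azomethine ylide to an alkyne.

Two bonds are new on the product side: C9-C5 forms and C2-C8 forms. Each joins an end of the ylide to an end of the alkyne. On the left stand two separate molecules. The azomethine ylide reacts through the chain C2, N3, C9. C2 is a methylene carbon with a formal negative charge. N3 carries the formal positive charge and a methyl group. C9 is joined to N3 by a double bond and carries one hydrogen and the cyano group. The alkyne is butyne, with its triple bond between C5 and C8: C5 is the terminal carbon with one hydrogen, and C8 carries the ethyl group. No bond breaks outright as drawn. On the right, C5-C8 is a double bond, and the link from N3 to C9 is a single bond. The product is one neutral molecule, built on a five-membered ring of N3, C2, C8, C5 and C9. In that molecule C9 is drawn as a stereocentre of one configuration.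

The comparison is of electronic energies in the gas phase; the two levels differ in how the energy is computed, not in the structures: the geometries are those of B3LYP-D3(BJ)/def2-SVP; reaction energies are differences between the separate, relaxed molecules of the two sides.

This step's reaction energy is -66.1 kcal/mol at B3LYP/def2-SVP and -72.9 kcal/mol at B3LYP-D3(BJ)/def2-SVP: the reaction energy shifts by -6.8 kcal/mol.

In this class, with 482 steps counted, the shift has a median of -7.4 kcal/mol, eight of ten from -9.2 kcal/mol to -6.0 kcal/mol; this step, one of those counted, lies inside that span.

On a further step of the class, take 7.4 kcal/mol off its reaction energy at B3LYP/def2-SVP to estimate the one at B3LYP-D3(BJ)/def2-SVP, with a margin of 1.8 kcal/mol, that span's farthest reach from its median; that margin is on the change of level alone.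

Applied to this step, the rule turns -66.1 kcal/mol into -73.5 kcal/mol (less 7.4 kcal/mol); at B3LYP-D3(BJ)/def2-SVP the calculation gives -72.9 kcal/mol; the two values lie 0.6 kcal/mol apart, inside the margin.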